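Here is today's problem. Take the rearrangement `[H]/N=[C:4](\[C:7](O)=[C:8](C)C)[NH2:3]>>C[C:8](C)([C:7](O)=[C:4]=N)[NH2:3]`. The convention for the answer is this: unless something else is named, an energy here is an electronic energy at B3LYP-D3/TZVP in the gas phase, and a barrier is counted from the reactant as the data set optimised it on its own. The energies are the RGD1 data set's own, at B3LYP-D3/TZVP; the set assigned the saddle point to this reaction with a trained classifier and reports no path followed from it at a DFT level; bond orders and charges are ours, at B3LYP-D3(BJ)/def2-SVP on the data set's geometries. How high is the barrier, and how long are C8-N3 and C4-N3 at the transition state?

Begin, as always, with the drawings. In the reactant the amino nitrogen N3 is bonded to C4, the carbon that also carries the imine nitrogen. C4 is bonded to C7, which bears the hydroxyl group, and C7 is doubly bonded to C8, the carbon with two methyl groups. Now look at the product. Where is N3? It is bonded to C8. So C8-N3 forms and C4-N3 breaks. What happens to the carbon chain between them? C7-C8 drops to a single bond, and C7-C4 rises to a double bond, which leaves C4 with double bonds on both sides in the product.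

Which atoms take part at the saddle point? Count them: N3, C4, C7, C8. The amino group changes its partner across C7, so the reacting atoms form a ring of four atoms.

How long are the two bonds to nitrogen in that ring? The calculation gives C8-N3 at 1.87 Å and C4-N3 at 1.53 Å at the transition state.

How far has each of the two bonds changed? You need a yardstick before you can ask that: the bond orders are of Wiberg's kind, in the IAO basis and the charges are IAO charges, at B3LYP-D3(BJ)/def2-SVP on the data set's geometries. On this yardstick, C8-N3 has made 58% of its change in bond order at the transition state, and C4-N3 has made 28% of its change in bond order. The carbon chain is the next thing to ask about, and there the calculation gives a C7-C8 bond order of 1.13 and a C7-C4 bond order of 1.37. Where does that place the saddle point between the two sides? By the calculation, the saddle point is central.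

Now the main question: how high is the climb? The calculation gives a 70.2 kcal/mol barrier in electronic energy at B3LYP-D3/TZVP in the gas phase (above the reactant as the data set optimised it on its own). And how do the two sides compare in energy? For that the calculation gives a reaction energy of 29.0 kcal/mol in electronic energy at B3LYP-D3/TZVP in the gas phase (between the molecules of the two sides, each as the data set optimised it on its own). What does the way back cost? The calculation gives a 41.1 kcal/mol reverse barrier in electronic energy at B3LYP-D3/TZVP in the gas phase (above the product as the data set optimised it on its own).

In short: a barrier of 70.2 kcal/mol in electronic energy at B3LYP-D3/TZVP in the gas phase (above the reactant as the data set optimised it on its own); C8-N3 at 1.87 Å and C4-N3 at 1.53 Å at the transition state.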